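`Cl[C:2]([CH:10]=[C:4]=[O:8])=[O:1].CC(C)[CH:5]=[O:9]>>CC(C)[C@H:5]1[O:1][C:2](Cl)=[CH:10][C:4](=[O:8])[O:9]1`

`C[C:2](=[O:1])[CH:10]=[C:4]=[O:8].CC(C)[CH:5]=[O:9]>>CC(C)[C@H:5]1[O:1][C:2](C)=[CH:10][C:4](=[O:8])[O:9]1`

One class holds both reactions shown: taken from left to right as drawn, either one is a [4+2] cycloaddition of an alpha-oxoketene with a carbonyl compound to a 1,3-dioxin-4-one.

The single change between the two structures is the group on C2: the chloro member has a chlorine atom there, the methyl member a methyl group. The left-hand side of each member holds two separate molecules, an alpha-oxoketene and an aldehyde with an isopropyl group on C5. In the alpha-oxoketene, C2 carries the carbonyl oxygen O1 and is joined to C10, and C10 is doubly bonded to C4, which carries O8. The right-hand side of each member is one molecule, built on a ring of six atoms, two of them oxygen. In both members the right-hand side has two bonds that the left-hand side lacks: O1-C5 and C4-O9. C2-C10 rises to a double bond. O1-C2 drops to a single bond, C10-C4 drops to a single bond, and C5-O9 drops to a single bond. No pair of atoms loses its bond outright. On the left-hand side the changed group sits on C2, an atom whose bonds change, next to O1 and C10. On the right-hand side it sits on C2 as well, now a ring carbon, next to O1, which holds the new bond to C5. The new bond C4-O9 lies beyond C10.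

The structures of reactants and products were optimised once, at B3LYP-D3(BJ)/def2-SVP, and both levels use them; reaction energies are ranked with their signs, the more negative being the lower, and not ranked at 1.0 kcal/mol or less apart; right-hand side less left-hand side, taken between the separate, relaxed molecules of the two sides: that is either member's reaction energy; only the level changes; the reaction energies stay electronic and in the gas phase.

For the reaction energy at M06-2X/def2-TZVP the calculation returns -25.6 kcal/mol for the chloro member and -35.4 kcal/mol for the methyl member; the two differ by 9.8 kcal/mol, with the methyl member the lower.

At ωB97M-V/def2-TZVP, -23.5 kcal/mol is computed as the reaction energy of the chloro member, -33.5 kcal/mol as that of the methyl member: the methyl member is lower in reaction energy by 10.0 kcal/mol.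

On paper, the methyl member's reaction forwards and the chloro member's backwards add up to an exchange, whose energy is the methyl member's reaction energy less the chloro member's.

The chloro member's reaction energy shifts by +2.1 kcal/mol between M06-2X/def2-TZVP and ωB97M-V/def2-TZVP; the methyl member's shifts by +1.9 kcal/mol; the difference between the two changes by 0.2 kcal/mol, from -9.8 kcal/mol to -10.0 kcal/mol.

For 824 pairs from 468 reactions of the class, one reaction energy shifts by 1.9 kcal/mol and a pair's difference by 0.3 kcal/mol (median sizes); in eight pairs out of ten the difference changes by 0.5 kcal/mol at most; ranking is possible at M06-2X/def2-TZVP for 567 pairs: at ωB97M-V/def2-TZVP the ranking comes out the same in 527, opposite in none, too close to call in 40; that count includes this pair.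

On a further pair from this class, no correction is applied: the difference at M06-2X/def2-TZVP is taken over at ωB97M-V/def2-TZVP, and eight times out of ten that misses by 0.5 kcal/mol or less; the ranking is kept in 527 of 567 ranked pairs; for a single reaction energy the median shift is 1.9 kcal/mol, two times the difference's 0.3 kcal/mol or more; the accuracy of either level is not what these counts test.

Held against that rule, this pair's difference changes by 0.2 kcal/mol, within the rule's 0.5 kcal/mol; and the methyl member keeps the lower reaction energy from M06-2X/def2-TZVP to ωB97M-V/def2-TZVP.

How often such an estimate holds was counted on some computed cases of the class; for further cases it may hold less often.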